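The question is which bonds change in `CC[C@H:9]1[CH:5]=[CH:3][O:7]1>>CC/[CH:9]=[CH:5]/[CH:3]=[O:7]`, and how high the barrier of this step stands in two kinds of calculation.

C9 carries the ethyl group and one hydrogen, its ring neighbours are O7 and C5, and it is a stereocentre as drawn. The step drawn here, read from left to right, is a four-electron ring opening of a 2H-oxete.

The reactant is a four-membered ring of three carbons and one oxygen, and the ethyl group is its one carbon substituent. C3 and C5 are joined by the double bond of the ring, and each bears one hydrogen. C3 is also bonded to O7, which links C3 and C9 through the ring oxygen. Neither side of the arrow carries a formal charge, and both sides have the same atoms: the step is an isomerisation of one molecule, with no partner.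

In the step O7-C9 breaks, and the ring is open. O7-C3 rises to a double bond, C5-C9 rises to a double bond, and C3-C5 drops to a single bond. No bond forms between atoms that are unbonded in the reactant. Each of C3, C5 and C9 keeps the one hydrogen it has in the reactant, and none of the bonds of the ethyl group changes.

The product is an open chain. O7 is now the oxygen of an aldehyde group at C3, bonded to C3 alone. The new alkene C5-C9 bears the ethyl group on C9 and the aldehyde carbon on C5, drawn trans to each other, and C9 has ceased to be a stereocentre.

Gas phase, electronic energies, barriers from the reactant at its lowest located minimum; the geometries come from B3LYP-D3(BJ)/def2-SVP. The barrier of this step: 28.8 kcal/mol at M06-2X/def2-TZVP; 25.8 kcal/mol at ωB97M-V/def2-TZVP; the move, -3.0 kcal/mol. In its class, 206 steps computed alike, the same change comes to -2.7 kcal/mol in the median and to between -3.1 kcal/mol and -2.3 kcal/mol in eight of ten: this step lies inside that span. In eight of ten or more of these steps the class's median, added to the barrier at M06-2X/def2-TZVP, gave the barrier at ωB97M-V/def2-TZVP to within 0.4 kcal/mol: on a next step of the class computed alike allow for that much. Held against this step: the sum, 26.1 kcal/mol, lies 0.3 kcal/mol from the barrier at ωB97M-V/def2-TZVP, 25.8 kcal/mol: inside the allowance.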